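Look at what sits on the reacting atoms in `CC(=O)[C:2](C)=[N+:3]=[N-:8].Cl[C:9]#[CH:5]>>CC(=O)[C@@:2]1(C)[N:3]=[N:8][C:9](Cl)=[CH:5]1`: C2 carries a methyl group and an acetyl group, C9 carries a chlorine, and C5 carries a hydrogen. The step drawn here, read from left to right, is a 1,3-dipolar cycloaddition of a diazo compound to an alkyne.

What are the two molecules, then? The left-hand one, `CC(=O)[C:2](C)=[N+:3]=[N-:8]`, is a diazo ketone. C2 is its diazo carbon, doubly bonded to N3, and the chain of C2, N3 and N8 ends in the terminal nitrogen N8. As drawn, N3 bears a positive formal charge and N8 a negative one. The partner, `[CH:5]#[C:9]Cl`, is chloroethyne, an alkyne of two carbons joined by the triple bond C5-C9.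

Which atom meets which? The labels pair the ends: C2 meets C5, the carbon with the hydrogen, and N8 meets C9, the carbon with the chlorine. Two bonds form, C2-C5 and N8-C9. What else changes in the drawing? C2-N3 drops to a single bond, and the triple bond C5-C9 becomes a double bond. The acetyl group and the methyl group hold none of the changing bonds, and the chlorine and the hydrogen stay where they are.

What is new in the product, `CC(=O)[C@:2]1(C)[CH:5]=[C:9](Cl)[N:8]=[N:3]1`? It has a ring of five atoms, C2, N3, N8, C9 and C5, and it carries no formal charges. C2 now bears four different groups, namely methyl, acetyl, N3 and C5, and the drawing gives that centre one configuration. N8 now bears C9, and C5 now bears C2.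

Geometries from B3LYP-D3(BJ)/def2-SVP; on them electronic energies in the gas phase, barriers from the separated molecules. This step's barrier is 13.4 kcal/mol at B3LYP-D3(BJ)/def2-SVP and 16.3 kcal/mol at ωB97M-V/def2-TZVP: it moves by +2.9 kcal/mol. The 226 steps of its class computed alike show +3.7 kcal/mol in the median for that change, eight of ten between +2.8 kcal/mol and +6.4 kcal/mol: this step lies inside that span. Add the class's median to a barrier at B3LYP-D3(BJ)/def2-SVP: in eight of ten or more of these steps the sum lay within 2.7 kcal/mol of the barrier at ωB97M-V/def2-TZVP; on a next step of the class allow for as much. For this step the sum is 17.1 kcal/mol and the barrier at ωB97M-V/def2-TZVP 16.3 kcal/mol: 0.8 kcal/mol apart, within the allowance.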